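`c1c2[c:5]([c:4]([cH:1]cc2)-[c:6]2[cH:7]nc(n[c:8]2[O:3]c2c(C)cc(C#N)cc2C)Nc2ccc(cc2)C#N)[cH:2]cc1`

The part of the molecule that moves is the naphthalene unit, which turns on the single bond C6-C4 against a pyrimidine ring. The structure is `c1c2[c:5]([c:4]([cH:1]cc2)-[c:6]2[cH:7]nc(n[c:8]2[O:3]c2c(C)cc(C#N)cc2C)Nc2ccc(cc2)C#N)[cH:2]cc1`. No bond forms or breaks: this is a turn about the bond linking two aromatic rings, through the plane. Around C6-C4, C8 bears an ether oxygen, C7 bears a hydrogen, C5 belongs to a fused ring and C1 bears a hydrogen. Going through the plane brings C8 past C1 and C7 past C5. The pyrimidine also carries, through O3, a dimethylated cyanophenyl group, and an anilino nitrogen ties a para-cyanophenyl ring to the carbon between the ring nitrogens. OrbMol v2 (a neural network potential) provided the coordinates and energies.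

The forecaster placed the crowding in a pair of contacts on either side of the moving bond. On the one side, O3 on C8 was taken to press against H1 on C1 in the flat form, a cost eased because oxygen is small and the exocyclic bonds can bend outward. On the other, H7 on C7 was judged to run into the peri hydrogen H2, and this contact was thought the dearer, for that hydrogen is held rigidly on the neighbouring ring and cannot splay away as an ortho hydrogen in plain biphenyl can. The dimethylated aryl group on O3 was expected to swing away and add little directly, perhaps at the price of some weak stacking with the naphthalene, and the cyanoanilino arm was dismissed as remote. Conjugation gained in the flat form seemed small beside this strain, and in-plane bending and ring buckling were allowed to relieve part of it. The route through this flat form was thought the easier of the pair, as the alternative placed O3 against the peri hydrogen. At the start the rings were pictured as strongly twisted but short of perpendicular, for some conjugation and attraction between the oxygen side and the naphthalene were thought to persist.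

The geometry is read before the turn, at the saddle point and after the turn. At the transition state the twist about C6-C4 comes to 11°; it is about 70° before the turn and about 65° after the turn. The forecast of 70° for the twist at the start met the computed value. At the transition state the torsion C8-C6-C4-C5 comes to 164°. The contacts on the rim of the moving bond come next. Where C8 passes C1, O3···H1 closes to 2.01 Å at the transition state. Where C7 passes C5, the nearest approach is H7···H2 at 1.62 Å. The bond itself and the angle beside it follow. At the saddle point C6-C4 measures 1.50 Å; it is 1.48 Å before the turn and 1.48 Å after the turn. Before the turn the angle C6-C4-C5 is 121°, at the transition state 126°, after the turn 121°. The potential approximates ωB97M-V/def2-TZVPD. Energy comes last.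

The scale is gas-phase electronic energy, from the first minimum. The turn carries a barrier of 17.2 kcal/mol. The path was traced from a single starting conformer. For the barrier the forecast stood at 13.0 kcal/mol, 4.2 kcal/mol too low. A second flat form, C8 beside C5, was left out. End minus start comes to 0.0 kcal/mol, and the two count as level.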